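Note to self, the step to keep in mind: `F[c:2]1cc(F)c[c:7](NC(=O)Nc2ccc(OC)c(c2)-c2n(ncc2Br)C)[cH:8]1.[CH3:4]>>FC1C=[C:2]([C@H:8]([C:7](C=1)NC(Nc1ccc(OC)c(c1)-c1n(C)ncc1Br)=O)[CH3:4])F`

On seeing these structures, the forecaster thought that attack would turn C8 into a tetrahedral centre. It pictured a ring radical with the spin spread over C7, C2 and the ring carbon opposite C8. The forecaster reasoned that the main cost should be the partial loss of the aromatic ring, offset by the new carbon-carbon bond. The forecaster concluded that the step should release energy and that the transition state should come early.

Then the substituents. The forecaster reasoned that a small and nearly neutral methyl radical should respond only moderately to them. The urea nitrogen on C7 was expected to help most, since its lone pair should delocalise the spin developing there. The fluorine on C2 was expected to offer slight lone-pair stabilisation. The forecaster argued that its inductive pull should leave the ring somewhat electron-poor, which would suit a weakly nucleophilic methyl radical. It judged that the second fluorine would matter little. The forecaster reasoned that the nitrogen and the polarity should make addition here slightly easier than on plain benzene, and that dispersion attraction to the large substrate might help as well. With an early transition state, the forming C8-C4 bond was expected to remain long.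

Now the calculation. The drawing shows an addition of a small carbon radical to a ring carbon of a six-membered aromatic ring. A neural network potential named OrbMol v2 gave both energies and geometries. Gas-phase electronic energy is meant, measured from the isolated molecules.

Energies come before geometry in these notes. For the step as a whole the computation yields a reaction energy that comes to -17.1 kcal/mol between the separate, relaxed molecules of the two sides. The height of the saddle point comes out as a barrier of 7.3 kcal/mol. The blind guess of 7.5 kcal/mol for the barrier was 0.2 kcal/mol too high. The path began from one starting conformer.

On to the geometry. As drawn, C8 sits in the ring between C7 and C2, and C4 is the methyl carbon. The two ring bonds at C8 open this part, with C7-C8 of length 1.39 Å at the start of the path and C8-C2 measuring 1.38 Å at the start of the path. The saddle point has a C7-C8 distance of 1.42 Å at the saddle point and C8-C2 measuring 1.41 Å in the transition structure. The same pair in the product structure shows C7-C8 at 1.51 Å at the product end of the path and C8-C2 measuring 1.49 Å at the product end. Then comes the new bond, with C8-C4 of length 1.54 Å at the product end of the path and C8-C4 measuring 2.16 Å in the transition state. The guess of 2.27 Å for C8-C4 ended up 0.11 Å too long. The potential was trained to match ωB97M-V in def2-TZVPD. A correction fitted to DFT on similar steps raised the energy of the separated reactants by four tenths of a kcal/mol.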